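Start at the reactant end of the path, before any bond has started to change, with the reaction as drawn: `F[C:1]F.O=[N+]([O-])c1ccc([C:7]#[C:5]C(F)(F)F)cc1>>O=[N+]([O-])c1ccc([C:7]2=[C:5](C(F)(F)F)[C:1]2(F)F)cc1`. As drawn, from left to right, this step is an addition of a singlet carbene to an alkyne (a cyclopropene forms).

What stands at this end? One partner is difluorocarbene, a single carbon, C1, that carries two fluorines and has no further bond. The other partner is an alkyne, in which C7 and C5 are joined by a triple bond. These three carbons are the atoms that react, and every other atom keeps its bonds as drawn.

What sits on the alkyne carbons? C7 carries a benzene ring, and that ring bears a nitro group at the position opposite C7. C5 carries a trifluoromethyl group. Neither alkyne carbon bears hydrogen, and the two ends of the triple bond carry different groups.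

What formal charges are drawn? The nitro group alone has them, a positive nitrogen and a negative oxygen, in the alkyne and in the product alike.

Which bonds change? Two bonds form, C1-C7 and C1-C5, and both start at the carbene carbon. No bond breaks. C7-C5, a triple bond in the alkyne, stands as a double bond in the product.

What does the product look like? C1, C5 and C7 make a three-membered ring, and the double bond of that ring joins C7 to C5. C1 now has four single bonds, two to fluorine and one each to C5 and C7.

Where do the groups end up? Each stays on the carbon that carried it: the two fluorines on C1, the benzene ring on C7, the trifluoromethyl group on C5. So all three ring carbons bear substituents. The nitro group stands on the benzene ring in both structures.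

What do the two new bonds connect? C1-C7 joins the carbene carbon to the carbon with the benzene ring, and C1-C5 joins it to the carbon with the trifluoromethyl group.

Energies are electronic, at B3LYP-D3(BJ)/def2-SVP in the gas phase, counted from the complex of the two partners; how far a bond has come means the share made of its change in Wiberg bond order between the path's two ends. The step has a barrier of 4.0 kcal/mol and a reaction energy of -53.9 kcal/mol. The saddle point in numbers: C1-C7 2.68 Å (bond order 0.18) and C1-C5 2.15 Å (bond order 0.27). There the two forming bonds have come 21% of their way on the mean; in its class, 83 steps computed alike, the median is 25% and eight of ten lie between 19% and 36%: this step lies inside that span. Halved at the median of their reaction energies, -66.5 kcal/mol, these steps show a median of 25% at the saddle points of the more downhill half and of 28% in the other half: in this class the bonds have come less far at the saddle points of the more downhill steps; this step is of the less downhill half. Three classes, computed alike and ordered by their median reaction energies, each with that median and, behind it, the median of how far the bonds have come at its saddle points: this step's own class, 83 steps: -66.5 kcal/mol, 25%; 167 steps of the kind a loss of carbon dioxide from a beta-lactone ([2+2] cycloreversion to an alkene): -14.9 kcal/mol, 59%; 482 steps of the kind a retro-hetero-Diels-Alder loss of carbon dioxide from a 3,6-dihydro-2-pyranone to a diene: -0.4 kcal/mol, 53%. Within 11 points of the median of this step's class: there lie eight of ten or more of its steps, and so much a next step of the class has to allow for; less far the more downhill that next step is.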